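`C[C:4]1=[C:9](N)[CH2:6][C:5](=O)O1`

On the reacting atoms of this step sit a methyl group at C4, an amino group at C9 and a lactone carbonyl at C5, with C6 a methylene carbon between C9 and C5; the step as drawn is `C[C:4]1=[C:9](N)[CH2:6][C:5](=O)O1>>C[C@@:4]1([C:9](N)=[CH2:6])O[C:5]1=O`. Steps of two public data sets, computed anew, with the same pattern of forming, breaking and order-changing bonds between the same elements make up its class.

The reactant, `C[C:4]1=[C:9](N)[CH2:6][C:5](=O)O1`, is a five-membered lactone. Its ring runs through C4, C9, C6, C5 and the ring oxygen. C4 carries the methyl group and the ring oxygen, and a double bond joins it to C9. C9 carries the amino group, so that double bond is an enamine when read from C9 and the enol side of an ester when read from C4. C6 carries two hydrogens and links C9 to C5. C5 carries the carbonyl oxygen and the ring oxygen.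

Four bonds change in this step. C5-C4 forms and C6-C5 breaks. C6-C9 rises to a double bond and C4-C9 drops to a single bond. The carbonyl carbon C5 thus passes from one end of the three-carbon chain C6, C9, C4 to the other. The ring oxygen keeps its bonds to C4 and C5, the carbonyl at C5 stays a carbonyl, and the methyl and amino groups stay on their carbons. At the saddle point the reacting atoms C4, C9, C6 and C5 form a ring of four atoms.

What is new in the product, `[CH2:6]=[C:9](N)[C@:4]1(C)O[C:5]1=O`, is a three-membered ring of C4, C5 and the ring oxygen, an alpha-lactone. C4 is now a stereocentre bearing the methyl group and a side chain, in which C9 holds the amino group and a double bond to the end methylene C6.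

On geometries from B3LYP-D3(BJ)/def2-SVP throughout: electronic energies in the gas phase, with barriers from the minimum at the reactant end of the path. Between B3LYP/def2-SVP and B3LYP-D3(BJ)/def2-SVP this step's barrier moves by 0.0 kcal/mol: from 76.4 kcal/mol to 76.4 kcal/mol. Eight of ten of the 808 steps of its class computed alike show a move between -1.4 kcal/mol and +0.4 kcal/mol, with a median of -0.4 kcal/mol: this step lies inside that span. The class's median move, -0.4 kcal/mol, is small: what counts on a next step of this class computed alike is the allowance: the barrier at B3LYP/def2-SVP with the median added came within 1.0 kcal/mol of the barrier at B3LYP-D3(BJ)/def2-SVP in eight of ten or more of these steps. For this step too the sum came within the allowance: 76.0 kcal/mol, 0.4 kcal/mol from its barrier at B3LYP-D3(BJ)/def2-SVP; with nothing added the two barriers lie 0.0 kcal/mol apart; this step is itself among the 808 steps counted.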